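Bonds to make and break in `C/[C:4]([CH-:9][N+:3]#[C:5]c1ccccc1)=[N:2]\C1CC1>>C[c:4]1[cH:9][n:3][c:5](-c2ccccc2)[n:2]1C1CC1`: C5-N2 is the one bond to make, and no pair of atoms loses its bond entirely. The step drawn here, read from left to right, is a ring closure of a C-imidoyl nitrile ylide to an imidazole.

The reactant is an open chain of five atoms, N2, C4, C9, N3 and C5, with a substituent or hydrogen at each carbon and at N2. N2 carries the cyclopropyl group and is double-bonded to C4. C4 carries a methyl group and is singly bonded to C9. C9 carries one hydrogen and the formal negative charge, and is singly bonded to N3. N3 carries the formal positive charge and is triple-bonded to C5. C5 carries the phenyl group and stands at the end of the chain, with N2 at the other end.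

Closing C5-N2 joins those two ends and gives the five-membered ring of the imidazole `C[c:4]1[cH:9][n:3][c:5](-c2ccccc2)[n:2]1C1CC1`, which carries no formal charges. In the drawn ring, C9-C4 rises to a double bond, C5-N3 drops to a double bond, and C4-N2 drops to a single bond. N2 now bears three single bonds, and C5 now bears N2, N3 and the phenyl group.

Counted from the reactant at its lowest located minimum: electronic energies, gas phase, geometries from B3LYP-D3(BJ)/def2-SVP throughout. Between B3LYP-D3(BJ)/def2-SVP and B3LYP-D3(BJ)/def2-TZVP this step's barrier moves by +0.9 kcal/mol: from 1.9 kcal/mol to 2.8 kcal/mol. Among the 77 steps of its class computed alike the median move is +0.3 kcal/mol; between -0.1 kcal/mol and +0.8 kcal/mol lie eight of ten: this step lies over the upper end of that span. In the median the class hardly moves, by +0.3 kcal/mol: what matters is the allowance; the B3LYP-D3(BJ)/def2-TZVP barrier of a next step computed alike is estimated from its B3LYP-D3(BJ)/def2-SVP barrier by adding the class's median, and 0.5 kcal/mol is the allowance: in the class itself that held for eight of ten or more of the steps. Taken as it is, this step's barrier at B3LYP-D3(BJ)/def2-SVP misses the one at B3LYP-D3(BJ)/def2-TZVP by 0.9 kcal/mol; with the median added it reads 2.2 kcal/mol and misses by 0.6 kcal/mol: outside the allowance. This step is not among the 77 steps counted.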